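Start at the reactant end of the path, with every bond still as drawn: `C[Si](C)(C)[C:2]1=[CH:8][CH2:9][N:1]=[N:4][CH2:6]1>>C[Si](C)(C)[C:2]([CH:8]=[CH2:9])=[CH2:6].[N:1]#[N:4]`. As drawn, from left to right, this step is a retro-Diels-Alder loss of dinitrogen from a 3,6-dihydropyridazine to a diene.

Note to self: walk the ring on the left atom by atom. It has six members, in the order C2, C8, C9, N1, N4, C6, and C6 is bonded back to C2. The two nitrogens, N1 and N4, are neighbours joined by a double bond. Each nitrogen has one carbon partner in the ring: N1 is bonded to C9, and N4 to C6. C9 and C6 are both methylene carbons with two hydrogens each. The other double bond of the ring joins C2 and C8, the two atoms that link those methylene carbons. C8 bears one hydrogen. C2 bears no hydrogen; it carries the trimethylsilyl group, attached through silicon, with three methyl groups on that silicon. That is the one substituent on the ring.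

Now place that group relative to the reacting atoms. It stands directly on C2, which is itself a reacting atom. C6 is one bond from C2, and C9 is two bonds from C2, with C8 between them. So the two carbons that lose nitrogen are different as drawn: C6 is a neighbour of the silyl-bearing carbon, and C9 is a neighbour of the carbon with one hydrogen.

Next, the bond changes. C9-N1 breaks and C6-N4 breaks. N4-N1 rises to a triple bond, and that pair departs as dinitrogen. In the carbon fragment, C9-C8 rises to a double bond, C2-C6 rises to a double bond, and C8-C2 drops to a single bond. Tally: two bonds break, three go up in order, one goes down. Atoms that were apart stay apart, so nothing new is joined, and every change of order lies between atoms already bonded in the ring.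

What remains is an open chain of four carbons, running C6, C2, C8, C9, with a methylene end on each side and a single bond in the middle. No hydrogen moves: C6 and C9 keep two each, and C8 keeps its one. The trimethylsilyl group stays on C2, an inner carbon of the diene. One molecule goes in and two come out.

Counted from the minimum at the reactant end of the path, the energies are electronic, at B3LYP-D3(BJ)/def2-SVP in the gas phase; how far a bond has come is measured by the share made of its change in Wiberg bond order from end to end of the path. This step's barrier is 10.5 kcal/mol and its reaction energy -29.3 kcal/mol. The saddle point has C9-N1 at 1.87 Å (bond order 0.56) and C6-N4 at 1.82 Å (bond order 0.59). On the mean the two breaking bonds have come 40% of their way at the saddle point; the 274 steps of its class computed alike show a median of 38%, eight of ten between 35% and 41%: this step lies at the upper edge of that span, within a point of its end. These steps split at their median reaction energy, -31.5 kcal/mol: the more downhill half has its saddle points at a median of 38%, the other half at 39%: within a point of each other: in this class the two halves do not part; this step is of the less downhill half. Over 87 classes computed alike the classes' saddle points lie at a median of 27% in the most downhill third of the classes, by their median reaction energies (-107.9 kcal/mol to -31.5 kcal/mol), of 39% in the middle third and of 51% in the third at the uphill end (-9.5 kcal/mol to +39.7 kcal/mol); this step's class, at -31.5 kcal/mol, stands in the first third; for related steps textbooks know this direction, the more downhill the earlier the saddle point, as the Hammond postulate. On a next step of this step's class allow for 3 points to either side of the class's median: eight of ten or more of its steps lie within that.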